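Start with the drawing, and look at what sits on the reacting atoms: `C[N+:9](C)([O-:3])[C@H:4]1CC[CH2:2]1>>C[N:9](C)[OH:3].C1C[CH:2]=[CH:4]1`. As drawn, from left to right, this step is a Cope elimination. What do you see in the reactant `C[N+:9](C)([O-:3])[CH:4]1CC[CH2:2]1`? It is an amine oxide built on a four-membered carbon ring. C4 carries one hydrogen and N9, and N9 bears two methyl groups and O3, with a formal positive charge on N9 and a formal negative charge on O3. And next to C4? That is C2, a ring methylene, and one of its two hydrogens is H2. Which bonds change? H2 passes from C2 to O3: H2-C2 breaks and H2-O3 forms. C4-N9 breaks, and C2-C4 rises to a double bond. What comes out? The hydroxylamine `C[N:9](C)[OH:3]`, with the former H2 on O3, and cyclobutene `C1=CCC1`. The barriers told here are electronic energies, all at B3LYP-D3(BJ)/def2-SVP; a solvent model enters by single points alone, on the geometries optimised in the gas phase; every barrier is taken from the reactant at its lowest located minimum. This step's barrier stands at 26.1 kcal/mol in the gas phase and at 31.3 kcal/mol in a conductor-like polarizable continuum model of acetonitrile; the shift with the change of medium is +5.2 kcal/mol. Looking at all 73 counted steps of this class, the shift of the barrier has +4.5 kcal/mol as its median and +2.5 kcal/mol to +5.5 kcal/mol as the span of eight in ten; this step is one of the counted; it lies within that span. Should a further step of the class come up, its barrier in the gas phase plus 4.5 kcal/mol stands for the one in the conductor-like model of acetonitrile, in most cases within 2.0 kcal/mol, the span's greatest distance from the median; the margin is as wide as the shift scatters in the class and says nothing of a model's accuracy. Taking this step as the case, 26.1 kcal/mol plus 4.5 kcal/mol is 30.6 kcal/mol, while the conductor-like model of acetonitrile gives 31.3 kcal/mol, so that 0.7 kcal/mol lies between the two, inside the margin; without the 4.5 kcal/mol of the rule the gap is 5.2 kcal/mol.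

How often such an estimate holds was counted on some computed cases of the class; for further cases it may hold less often.

On the same geometries the more reliable ωB97M-V/def2-TZVP gives this step a gas-phase barrier of 34.6 kcal/mol.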